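Groups on the reacting atoms first, all of it read off `C[C@@H:7]1[O:3][CH:9]=[C:8]1C1OCCO1>>C/[CH:7]=[C:8](\C1OCCO1)[CH:9]=[O:3]`. The left side is a four-membered ring of O3, C7, C8 and C9. C7 is the saturated ring carbon: it bears a methyl group and one hydrogen, it is a stereocentre, and it is bonded to O3 and C8. C9 bears one hydrogen and stands between O3 and C8. C8 bears a dioxolane ring, a five-membered ring of three carbons and two oxygens, attached through the acetal carbon between those two oxygens. O3 is therefore bonded to the saturated carbon on one side and to a double-bond carbon on the other, and the only carbon-carbon double bond of the reactant lies inside the four-membered ring.

Now the right side. The four-membered ring is gone and an open chain stands in its place. C9 is an aldehyde carbon, with O3 as its carbonyl oxygen. C8 carries that aldehyde group and the dioxolane ring, and it is doubly bonded to C7. C7 still carries its methyl group and its hydrogen, but it is no longer a stereocentre. As drawn, the methyl group and the dioxolane ring are cis across the new double bond, and the aldehyde group is trans to the methyl group.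

Bookkeeping: one bond breaks, the carbon-oxygen bond between O3 and C7, and none forms. No hydrogen moves, the dioxolane ring stays whole, and the two sides are isomers. So the whole change is a reshuffling of bonds around the old ring. How high is the barrier to this opening?

Each number in a solvent rests on single points at the gas-phase geometries, in electronic energy at B3LYP-D3(BJ)/def2-SVP, and is set against the gas phase; the barrier is counted from the minimum at the reactant end of the path; up to 0.5 kcal/mol counts as about the same. The calculation gives this ring opening a barrier of 22.9 kcal/mol in the gas phase. Acetonitrile lowers the barrier by 1.1 kcal/mol in the conductor-like model and lowers it by 0.8 kcal/mol in SMD. Toluene lowers the barrier by 0.6 kcal/mol in the conductor-like model and lowers it by 0.4 kcal/mol in SMD: the second counts as about the same as in the gas phase. In the conductor-like model the barrier comes out about the same in acetonitrile and in toluene: 0.5 kcal/mol apart. By charge is meant the IAO charge. The labelled atoms are the ring atoms O3, C7, C8 and C9 of the reactant: O3-C7 breaks, O3-C9 rises to a double bond, C8-C7 rises to a double bond, and C9-C8 drops to a single bond. At the transition state the labelled atoms bear 0.18 e more charge, signs aside, than at the reactant end of the path. Take 100 steps computed alike whose labelled atoms bear over 0.10 e more charge, signs aside, at the transition state: acetonitrile in the conductor-like model lowers the barrier in 64 of them, leaves it about the same in 21 and raises it in 15; this step is among the 64 with the lower barrier; in SMD acetonitrile lowers this step's barrier.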